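Notes to self, starting from the drawing of `C[C:4]1=[CH:1][C:6](O)(O)[C:8]1=O>>C[C:4](=[C:8]=O)[CH:1]=[C:6](O)O`: C6 carries two hydroxyl groups, its neighbour C8 carries the carbonyl oxygen, C4 carries a methyl group and C1 a single hydrogen. In this step a carbon-carbon bond breaks, two carbon-carbon single bonds become double bonds and a carbon-carbon double bond becomes a single bond; the steps of its class, steps that start from one molecule, taken from a public data set and computed anew, all share this pattern of bonds between the same elements. The sorting looks at the changing bonds and at which of them share an atom, at nothing beyond in the molecule; the members hold up to 10 non-hydrogen atoms. The reactant is a cyclobutenone: a four-membered carbon ring, read round as C4, C1, C6, C8, with its carbon-carbon double bond between C4 and C1. C6 is the one saturated ring carbon, a diol carbon flanked by the alkene carbon C1 and the ketone carbon C8. C8 is also bonded to C4, which puts the ketone carbon directly on the methyl-bearing end of the double bond. The ring opens at one place: C6-C8 breaks, the bond between the diol carbon and the ketone carbon. C6-C1 rises to a double bond, C4-C1 drops to a single bond and C8-C4 rises to a double bond. The product is an open-chain isomer with a ketene unit, in which C8 is double-bonded to both C4 and its oxygen, and with C6 as a new alkene carbon that bears both hydroxyl groups on its double bond to C1. One level throughout, B3LYP-D3(BJ)/def2-SVP, gas phase, geometries and harmonic frequencies included; in this class one molecule passes through the saddle point; each barrier is taken from the minimum at the reactant end of the path. No vibration is ever at rest; what all of them keep at absolute zero is the zero-point energy, and its change enters the barrier. The electronic barrier of this step, 29.8 kcal/mol, becomes 28.2 kcal/mol with zero-point energy: the correction amounts to -1.6 kcal/mol. In the 35 steps counted for this class the median correction is -1.6 kcal/mol, four in five from -2.1 kcal/mol to -1.2 kcal/mol; this step's correction lies inside that range. With 1.6 kcal/mol taken off, the electronic barrier met the barrier with zero-point energy within 0.5 kcal/mol in at least four of five counted steps; the same serves for a further step of the class. On this step the rule predicts 28.2 kcal/mol, the calculation finds 28.2 kcal/mol, 0.0 kcal/mol away, inside the margin.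

How often such an estimate holds was counted on some computed cases of the class; for further cases it may hold less often.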